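`CO[C@@:7]1(C)[CH2:1][CH:3]=[N:6]1`

How far must the ring bond C1-C7 stretch for this four-membered ring to open? The step, as drawn, runs `CO[C@@:7]1(C)[CH2:1][CH:3]=[N:6]1>>CO/[C:7](C)=[N:6]\[CH:3]=[CH2:1]`. As drawn, from left to right, this step is a four-electron ring opening of a 1-azetine. The four-membered ring of the reactant holds C1, C3, N6 and C7. C7 carries a methoxy group and a methyl group, C1 is a methylene carbon, and C3 is joined to N6 by a double bond. One bond breaks, C1-C7. C1-C3 rises to a double bond, N6-C7 rises to a double bond, and C3-N6 drops to a single bond. How far has each of these four bonds come at the transition state, and how is charge shared between the two ends of the breaking bond?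

Bond orders are Wiberg bond orders in the IAO basis and charges are IAO charges, at B3LYP-D3(BJ)/def2-SVP. The optimised reactant has C1-C7 measuring 1.58 Å at the reactant end of the path, and the saddle point has C1-C7 measuring 2.17 Å at the transition state. How far has the breaking bond come? C1-C7 has made 51% of its change in bond order, with a C1-C7 bond order of 0.48. The other three ring bonds show a C1-C3 bond order of 1.28, an N6-C7 bond order of 1.18 and a C3-N6 bond order of 1.63. The ends of the breaking bond show -0.32 e on C1 at the reactant end of the path and 0.34 e on C7. The saddle point shows -0.46 e on C1 at the transition state and 0.39 e on C7.

Where does that point lie on the path? The saddle point is central, and the path has a single stage. How high is it? Unless something else is named, an energy here is an electronic energy at ωB97M-V/def2-TZVP on geometries from B3LYP-D3(BJ)/def2-SVP in the gas phase, and a barrier is counted from the reactant at its lowest located minimum. For the climb to the saddle point, the calculation gives a 35.0 kcal/mol barrier in electronic energy above the reactant at its lowest located minimum at ωB97M-V/def2-TZVP//B3LYP-D3(BJ)/def2-SVP in the gas phase. Where does the step end? In the calculation, it ends with a -10.1 kcal/mol reaction energy in electronic energy between the separate, relaxed molecules of the two sides at ωB97M-V/def2-TZVP//B3LYP-D3(BJ)/def2-SVP in the gas phase.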